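`C[n:1]1[n:3][n:5][c:4](-c2ccc(C3CCC3)cc2)[n:7]1`

I read the drawing before anything else. A methyl group sits on N1, an aryl ring sits on C4, and that aryl ring carries a cyclobutyl group. Here is the step: `C[n:1]1[n:3][n:5][c:4](-c2ccc(C3CCC3)cc2)[n:7]1>>C[N-:1][N+:7]#[C:4]c1ccc(C2CCC2)cc1.[N:3]#[N:5]`. The reactant holds a five-membered ring of four nitrogens and one carbon. Two bonds break, C4-N5 and N1-N3. That frees N3 and N5 as a separate molecule, drawn with a triple bond. What stays behind is a chain: the methyl group on N1, N1 on N7, N7 on C4, C4 on the aryl ring. C4-N7 is drawn triple on the right. The step drawn here, read from left to right, is a loss of dinitrogen from a 2,5-disubstituted tetrazole to a nitrile imine.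

The geometries come from one level. I take the saddle point and the minima on both sides as optimised at B3LYP-D3(BJ)/def2-SVP, and every other level I use is a single point on those geometries. So three questions are open. How high is the saddle point at each level? How much energy lies between the two sides? How far does each level stand from the geometry's own?

One convention before I count: barriers are counted from the reactant at its lowest located minimum; unless something else is named they are given in electronic energy, in the gas phase, at B3LYP-D3(BJ)/def2-SVP.

I begin at the geometry's own level, where the step has a barrier of 44.0 kcal/mol in electronic energy above the reactant at its lowest located minimum at B3LYP-D3(BJ)/def2-SVP in the gas phase. I go through the remaining names one functional after another, and within a functional one basis set after another. The next name on my list gives a barrier of 42.7 kcal/mol in electronic energy above the reactant at its lowest located minimum at B3LYP/6-31G(d)//B3LYP-D3(BJ)/def2-SVP in the gas phase. Now come two levels that share one functional and differ in basis set. One carries a barrier of 52.4 kcal/mol in electronic energy above the reactant at its lowest located minimum at M06-2X/6-31G(d)//B3LYP-D3(BJ)/def2-SVP in the gas phase. The other carries a barrier of 50.5 kcal/mol in electronic energy above the reactant at its lowest located minimum at M06-2X/def2-TZVP//B3LYP-D3(BJ)/def2-SVP in the gas phase. Two names remain. I note a barrier of 53.0 kcal/mol in electronic energy above the reactant at its lowest located minimum at PBE0-D3(BJ)/def2-SVP//B3LYP-D3(BJ)/def2-SVP in the gas phase. Then I note a barrier of 51.6 kcal/mol in electronic energy above the reactant at its lowest located minimum at ωB97M-V/def2-TZVP//B3LYP-D3(BJ)/def2-SVP in the gas phase.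

Now the energy between the two sides, in the same order of levels. I begin with a 28.0 kcal/mol reaction energy in electronic energy between the separate, relaxed molecules of the two sides at B3LYP-D3(BJ)/def2-SVP in the gas phase. Next comes a 24.7 kcal/mol reaction energy in electronic energy between the separate, relaxed molecules of the two sides at B3LYP/6-31G(d)//B3LYP-D3(BJ)/def2-SVP in the gas phase. The pair that shares a functional brings a 32.1 kcal/mol reaction energy in electronic energy between the separate, relaxed molecules of the two sides at M06-2X/6-31G(d)//B3LYP-D3(BJ)/def2-SVP in the gas phase and a 25.1 kcal/mol reaction energy in electronic energy between the separate, relaxed molecules of the two sides at M06-2X/def2-TZVP//B3LYP-D3(BJ)/def2-SVP in the gas phase. The remaining two bring a 38.5 kcal/mol reaction energy in electronic energy between the separate, relaxed molecules of the two sides at PBE0-D3(BJ)/def2-SVP//B3LYP-D3(BJ)/def2-SVP in the gas phase and a 28.3 kcal/mol reaction energy in electronic energy between the separate, relaxed molecules of the two sides at ωB97M-V/def2-TZVP//B3LYP-D3(BJ)/def2-SVP in the gas phase.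

That leaves the shifts against the geometry's own level, in that order once more. I take the next name on my list: going from B3LYP-D3(BJ)/def2-SVP to B3LYP/6-31G(d)//B3LYP-D3(BJ)/def2-SVP, in electronic energy in the gas phase, lowers the barrier, counted from the reactant at its lowest located minimum, by 1.3 kcal/mol. Then the pair: going from B3LYP-D3(BJ)/def2-SVP to M06-2X/6-31G(d)//B3LYP-D3(BJ)/def2-SVP, in electronic energy in the gas phase, raises the barrier, counted from the reactant at its lowest located minimum, by 8.4 kcal/mol. For its partner, going from B3LYP-D3(BJ)/def2-SVP to M06-2X/def2-TZVP//B3LYP-D3(BJ)/def2-SVP, in electronic energy in the gas phase, raises the barrier, counted from the reactant at its lowest located minimum, by 6.5 kcal/mol. Two remain, and I take them one at a time. Here, going from B3LYP-D3(BJ)/def2-SVP to PBE0-D3(BJ)/def2-SVP//B3LYP-D3(BJ)/def2-SVP, in electronic energy in the gas phase, raises the barrier, counted from the reactant at its lowest located minimum, by 9.0 kcal/mol. Finally, going from B3LYP-D3(BJ)/def2-SVP to ωB97M-V/def2-TZVP//B3LYP-D3(BJ)/def2-SVP, in electronic energy in the gas phase, raises the barrier, counted from the reactant at its lowest located minimum, by 7.6 kcal/mol.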